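The methoxymethyl member: `COC[C:7]1=[CH:1][C:8](=O)[C@H:3]1[Si](C)(C)C>>COC/[C:7]([CH:1]=[C:8]=O)=[CH:3]/[Si](C)(C)C`

The cyanomethyl member: `C[Si](C)(C)[C@@H:3]1[C:8](=O)[CH:1]=[C:7]1CC#N>>C[Si](C)(C)/[CH:3]=[C:7](/CC#N)[CH:1]=[C:8]=O`

Taken from left to right as drawn, the one reaction is an electrocyclic ring opening of a cyclobutenone to a vinylketene and so is the other.

Same skeleton in both members: the left-hand side is a four-membered carbon ring with a ketone in it, a ring double bond, a trimethylsilyl group and one side chain. Reading round the ring: C8 is the carbonyl carbon, C1 carries one hydrogen and is double-bonded to C7, C7 carries the side chain, and C3 carries a hydrogen and the trimethylsilyl group and is bonded back to C8. The right-hand side is an open chain with no ring. Same bond changes in both members, so I note them once. C8-C3 breaks; no pair of atoms gets bonded that was unbonded on the left. C8-C1 rises to a double bond, giving the ketene end, with C8 between C1 and its oxygen. C7-C3 rises to a double bond, and C1-C7 drops to a single bond. The one group that changes is the side chain: methoxymethyl in the methoxymethyl member, cyanomethyl in the cyanomethyl member. On both sides of each reaction it stands directly on C7, an atom whose bonds change, attached through its methylene carbon, with the methoxy or cyano group beyond that methylene.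

Reactants and products keep the structures optimised at B3LYP-D3(BJ)/def2-SVP, where their harmonic frequencies are computed as well; both reaction energies are defined alike: the difference between the reactant and the product, each at its lowest located minimum, with the left-hand side subtracted; the four reaction energies are computed at B3LYP-D3(BJ)/def2-SVP for the gas phase; which member has the lower, that is the more negative, reaction energy is said only for differences above 1.0 kcal/mol; in the free energies the temperature is 298.15 K and each molecule is an ideal gas at 1 atm.

The reaction energies in electronic energy are -3.9 kcal/mol (the methoxymethyl member) and -1.6 kcal/mol (the cyanomethyl member): the methoxymethyl member is lower in reaction energy by 2.3 kcal/mol.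

In free energy the methoxymethyl member shows a reaction energy of -5.9 kcal/mol, the cyanomethyl member one of -3.8 kcal/mol, so that the methoxymethyl member lies 2.1 kcal/mol lower.

The difference, the cyanomethyl member's reaction energy less the methoxymethyl member's, is itself a reaction energy: that of a formal exchange, the cyanomethyl member's reaction run forwards and the methoxymethyl member's run backwards.

Between electronic energy and free energy the shifts in reaction energy are -2.0 kcal/mol for the methoxymethyl member, -2.2 kcal/mol for the cyanomethyl member; the difference was +2.3 kcal/mol and becomes +2.1 kcal/mol: a change of 0.2 kcal/mol.

The count for this class covers 275 pairs built from 256 reactions: the median sizes are 2.0 kcal/mol for the shift of a reaction energy and 0.5 kcal/mol for the change of a difference; in eight pairs out of ten the change stays at 1.0 kcal/mol or less; of 198 pairs with a lower member in electronic energy, that member is still the lower in free energy in 188, the other one in none, and the call is too close in 10; this pair was itself counted.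

If the pair is a new one of this class, carry the difference in electronic energy over unchanged; eight times out of ten the difference in free energy lies within 1.0 kcal/mol of that; in 188 of the 198 ranked pairs the lower member stays the same; the 0.5 kcal/mol of a difference compares with 2.0 kcal/mol for a reaction energy on its own: at least double; what is measured is the change of the kind of energy, not the error of the harmonic treatment.

Carried over unchanged, this pair's difference would be off by 0.2 kcal/mol, within the 1.0 kcal/mol allowed; the methoxymethyl member stays the lower member, in electronic energy and in free energy.

How often such an estimate holds was counted on some computed cases of the class; for further cases it may hold less often.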